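Look at what is drawn. You have `CC[N:2]=[N+:6]=[N-:5]`, an azide with an ethyl group on N2, while the terminal N5 carries no group at all. N6, the middle nitrogen, has the formal positive charge and N5 the formal negative one. Then you have `CS(=O)(=O)[C:3](C)=[CH2:4]`. Its double bond joins C3 and C4. C3 bears two groups, a methyl group and the methylsulfonyl group, while C4 is a plain methylene end.

How can these two join? The azide offers two ends, N2 and N5, and the alkene offers two ends, C3 and C4. Two new bonds must form in each case, and there are two ways to pair the ends. In one, the substituted carbon at substituted nitrogen path, N2-C3 forms and N5-C4 forms: `CC[N:2]=[N+:6]=[N-:5].CS(=O)(=O)[C:3](C)=[CH2:4]>>CC[N:2]1[N:6]=[N:5][CH2:4][C@@:3]1(C)S(C)(=O)=O`. That gives `CC[N:2]1[N:6]=[N:5][CH2:4][C@@:3]1(C)S(C)(=O)=O`, where the carbon with the sulfonyl group is bonded to the ethylated nitrogen. In the other, the substituted carbon at terminal nitrogen path, N2-C4 forms and N5-C3 forms: `CC[N:2]=[N+:6]=[N-:5].CS(=O)(=O)[C:3](C)=[CH2:4]>>CC[N:2]1[N:6]=[N:5][C@:3](C)(S(C)(=O)=O)[CH2:4]1`. That gives `CC[N:2]1[CH2:4][C@@:3](C)(S(C)(=O)=O)[N:5]=[N:6]1`, where the same carbon is bonded to the terminal nitrogen. Each product has a ring of five atoms. In either path, C3-C4 drops to a single bond and N2-N6 drops to a single bond.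

Which pairing should have the lower barrier, judging from the structures alone? The forecaster mistook N5 for the richest end of the azide, which is in fact the substituted nitrogen, N2. From that mistake, it reasoned that N2 would be the poorer partner. The forecaster thought that the sulfonyl group would polarize the alkene and make C4 the end that a nucleophile attacks. C3 should be shielded and less electrophilic. The forecaster expected that donation from N5 into C4 would be the main stabilizing interaction. On that mistaken view of the azide, the second pairing should run against the polarization of both partners. The methyl group on C3 should count against the first pairing, next to the ethylated nitrogen. The forecaster expected that this penalty would only trim the margin, and that the substituted carbon at substituted nitrogen path would have the lower barrier.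

For the energies from here on, unless something else is named, barriers are counted from the separated molecules and given in electronic energy, in the gas phase, at ωB97M-V/def2-TZVP//B3LYP-D3(BJ)/def2-SVP. The blind forecast that the substituted carbon at substituted nitrogen path would have the lower barrier does not hold: the barrier in electronic energy above the separated molecules at ωB97M-V/def2-TZVP//B3LYP-D3(BJ)/def2-SVP in the gas phase on the substituted carbon at terminal nitrogen path, 15.4 kcal/mol, and that on the substituted carbon at substituted nitrogen path, 15.3 kcal/mol, are about the same.

How close is that? The barrier in electronic energy above the separated molecules at ωB97M-V/def2-TZVP//B3LYP-D3(BJ)/def2-SVP in the gas phase of the substituted carbon at substituted nitrogen path and that of the substituted carbon at terminal nitrogen path lie 0.1 kcal/mol apart, which counts as about the same. The substituted carbon at substituted nitrogen path and the substituted carbon at terminal nitrogen path lie too close to name a winner.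

Now walk along each path to its transition state. In both, the reacting atoms form a ring of five atoms. Before you read any bond, note that the charges are IAO charges and the bond orders are of Wiberg's kind, in the IAO basis, at B3LYP-D3(BJ)/def2-SVP. Where do the transition states stand on the path? The transition state is early in both paths.

How far has each new bond come? Start with the pairing of N2 to C3 and N5 to C4. N2-C3 stands at 34% of its change in bond order at the transition state of the substituted carbon at substituted nitrogen path, and N5-C4 stands at 44% of its change in bond order. Then comes the other pairing, N2 to C4 and N5 to C3. N2-C4 stands at 37% of its change in bond order at the transition state of the substituted carbon at terminal nitrogen path, and N5-C3 stands at 30% of its change in bond order.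

What do the charges on the two alkene carbons look like at these transition states? The calculation places -0.17 e on C3 at the transition state of the substituted carbon at substituted nitrogen path and -0.29 e on C4. The other pairing carries -0.24 e on C4 at the transition state of the substituted carbon at terminal nitrogen path and -0.23 e on C3. On the azide side, the two paths are about the same in the charge on N2 and the charge on N5, all at the transition state.

What about the two products? The reaction energy in electronic energy between the separate, relaxed molecules of the two sides at ωB97M-V/def2-TZVP//B3LYP-D3(BJ)/def2-SVP in the gas phase on the substituted carbon at terminal nitrogen path, -33.3 kcal/mol, and that on the substituted carbon at substituted nitrogen path, -32.6 kcal/mol, are about the same.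

And what do the barriers look like at the level of the geometries themselves? The barrier in electronic energy above the separated molecules at B3LYP-D3(BJ)/def2-SVP in the gas phase on the substituted carbon at terminal nitrogen path, 8.1 kcal/mol, is higher than that on the substituted carbon at substituted nitrogen path, 6.1 kcal/mol.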